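`CC(=O)OC[CH2:3][C:4](=[O:5])[N-:7][N+:8](C)(C)C`

Both reactions share one reacting core. A carbonyl carbon, C4, double-bonded to O5, is joined to C3 on one side and to the anionic nitrogen N7 on the other, and N7 is bonded to the cationic nitrogen N8, which carries three methyl groups. The acetoxymethyl member is drawn as `CC(=O)OC[CH2:3][C:4](=[O:5])[N-:7][N+:8](C)(C)C>>CC(=O)OC[CH2:3][N:7]=[C:4]=[O:5].C[N:8](C)C`, the 2-fluorophenyl member as `C[N+:8](C)(C)[N-:7][C:4](=[O:5])[CH2:3]c1ccccc1F>>C[N:8](C)C.Fc1ccccc1[CH2:3][N:7]=[C:4]=[O:5]`. In both, C3-N7 forms, C3-C4 breaks, N7-N8 breaks, C4-N7 rises to a double bond, and N8 departs as a neutral amine. One thing differs: the group on C3. The acetoxymethyl group reaches C3 through a methylene carbon that bears the ester oxygen; the 2-fluorophenyl group reaches it through a ring carbon, with fluorine on the neighbouring ring carbon. Either way, the change stands directly on an atom that gains one bond and loses another in the step. What does this exchange do to the barrier, what does it do to the transition state, and where does the step end?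

For the energies, unless the sentence names something else, read every energy as electronic energy at ωB97M-V/def2-TZVP on geometries from B3LYP-D3(BJ)/def2-SVP in the gas phase and every barrier as measured from the reactant at its lowest located minimum. In the calculation, from the 2-fluorophenyl member to the acetoxymethyl member the barrier in electronic energy above the reactant at its lowest located minimum at ωB97M-V/def2-TZVP//B3LYP-D3(BJ)/def2-SVP in the gas phase goes up by 3.3 kcal/mol, from 36.9 kcal/mol to 40.2 kcal/mol. The transition state of each member is the next thing to read, and here charges are IAO charges and bond orders are Wiberg bond orders in the IAO basis, at B3LYP-D3(BJ)/def2-SVP. The varied group stands on C3. How does the new bond C3-N7 stand against N7-N8, the bond to the departing nitrogen? At the transition state of the 2-fluorophenyl member, C3-N7 is less advanced than N7-N8, and N7-N8 is further along than C3-N7 at the transition state of the acetoxymethyl member. And C3-C4, the other bond at C3, set against N7-N8? At the transition state of the 2-fluorophenyl member, N7-N8 is further along than C3-C4, and at the transition state of the acetoxymethyl member, C3-C4 is less advanced than N7-N8. Set side by side, the two members are about the same in the mean share of their change in bond order that the three forming and breaking bonds have made, the charge on C3, the charge on C4, the charge on N7, the charge on N8 and the synchronicity, all at the transition state. Along the path, the transition state is central in both members. For the end of the step, the calculation finds that the reaction energy in electronic energy between the separate, relaxed molecules of the two sides at ωB97M-V/def2-TZVP//B3LYP-D3(BJ)/def2-SVP in the gas phase for the 2-fluorophenyl member, -12.9 kcal/mol, and that for the acetoxymethyl member, -12.5 kcal/mol, are about the same. A second reading of the barrier comes from the geometries' own method: the barrier in electronic energy above the reactant at its lowest located minimum at B3LYP-D3(BJ)/def2-SVP in the gas phase for the acetoxymethyl member, 35.8 kcal/mol, is higher than that for the 2-fluorophenyl member, 31.2 kcal/mol.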